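Six atoms make up the ring in which the bonds change, and the drawn reaction carries them as labels: `C/[CH:5]=[CH:8]\[CH2:4][O:2]/[CH:9]=[CH:7]/c1cccc(F)c1>>C[C@H:5]([CH:8]=[CH2:4])[C@H:7](c1cccc(F)c1)[CH:9]=[O:2]`. The step drawn here, read from left to right, is a Claisen-type [3,3]-sigmatropic rearrangement of an allyl vinyl or allyl aryl ether, sulfide or amine. Walk around the ring from the oxygen. O2 is joined to C4 and to C9, C4 is joined to C8, C8 is double-bonded to C5, and C9 is double-bonded to C7. C5 carries the methyl group, and C7 carries the fluorinated benzene ring. C5 and C7 are the two ends of the chain, and the new bond C7-C5 forms between them, while O2-C4 breaks. In the drawn product, C9-O2 is the double bond of an aldehyde and C4-C8 is the double bond of a vinyl group. C7-C9 and C8-C5 are single bonds there. At the saddle point, the six reacting atoms form a boat.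

How high does that saddle point lie? How does the number move from one kind of energy to the next? From where is it counted?

Throughout, energies are given in electronic energy at ωB97M-V/def2-TZVP//B3LYP-D3(BJ)/def2-SVP in the gas phase and a barrier is counted from the reactant at its lowest located minimum, unless something else is named. For the bare electronic energy, the calculation finds a barrier that comes to 36.0 kcal/mol in electronic energy above the reactant at its lowest located minimum at ωB97M-V/def2-TZVP//B3LYP-D3(BJ)/def2-SVP in the gas phase. The next kind of energy brings a barrier that comes to 34.1 kcal/mol in electronic energy with zero-point energy above the reactant at its lowest located minimum at ωB97M-V/def2-TZVP//B3LYP-D3(BJ)/def2-SVP in the gas phase. Going from electronic energy to electronic energy with zero-point energy at B3LYP-D3(BJ)/def2-SVP in the gas phase lowers the barrier, counted from the reactant at its lowest located minimum, by 1.9 kcal/mol. Enthalpy comes next, with a barrier that comes to 33.8 kcal/mol in enthalpy above the reactant at its lowest located minimum at ωB97M-V/def2-TZVP//B3LYP-D3(BJ)/def2-SVP in the gas phase. Going from electronic energy to enthalpy at B3LYP-D3(BJ)/def2-SVP in the gas phase lowers the barrier, counted from the reactant at its lowest located minimum, by 2.2 kcal/mol. For free energy, the saddle point stands at a barrier that comes to 36.0 kcal/mol in free energy (harmonic, 1 atm) above the reactant at its lowest located minimum at ωB97M-V/def2-TZVP//B3LYP-D3(BJ)/def2-SVP in the gas phase. Going from electronic energy to free energy (harmonic, 1 atm) at B3LYP-D3(BJ)/def2-SVP in the gas phase moves the barrier, counted from the reactant at its lowest located minimum, by 0.0 kcal/mol: the two values count as about the same. The treatment of low modes yields a barrier that comes to 35.2 kcal/mol in free energy (low modes after Grimme, 1 atm) above the reactant at its lowest located minimum at ωB97M-V/def2-TZVP//B3LYP-D3(BJ)/def2-SVP in the gas phase. Going from electronic energy to free energy (low modes after Grimme, 1 atm) at B3LYP-D3(BJ)/def2-SVP in the gas phase moves the barrier, counted from the reactant at its lowest located minimum, by 0.8 kcal/mol: the two values count as about the same.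

A standard state is the agreed concentration of each dissolved species, or pressure of each gas, to which a free energy is referred. The concentration-based state gives a barrier that comes to 36.0 kcal/mol in free energy (harmonic, 1 M) above the reactant at its lowest located minimum at ωB97M-V/def2-TZVP//B3LYP-D3(BJ)/def2-SVP in the gas phase. Its counterpart for the low modes is a barrier that comes to 35.2 kcal/mol in free energy (low modes after Grimme, 1 M) above the reactant at its lowest located minimum at ωB97M-V/def2-TZVP//B3LYP-D3(BJ)/def2-SVP in the gas phase.

Now the starting point of the count. The step begins from one molecule. The minimum at the reactant end of the path is a starting point of its own, and from it the calculation reports a barrier that comes to 36.0 kcal/mol in electronic energy above the minimum at the reactant end of the path at ωB97M-V/def2-TZVP//B3LYP-D3(BJ)/def2-SVP in the gas phase.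

Where does the step lead? The step shows a reaction energy of -9.3 kcal/mol in electronic energy between the minima at the two ends of the path at B3LYP-D3(BJ)/def2-SVP in the gas phase. It also shows a reaction energy of -13.3 kcal/mol in electronic energy between the minima at the two ends of the path at ωB97M-V/def2-TZVP//B3LYP-D3(BJ)/def2-SVP in the gas phase.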